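Take your seat, and put yourself where the forecaster sat. It could see the two structures, the bonds that change, the level and the medium. It could see no number from the calculation: no energy, no distance, no bond order. Here is what lay in front of it: `C/[N+:5]([CH2-:10])=[CH:6]\[C:2](C)=[O:7].N#CC[C:8]#[CH:4]>>C[N:5]1[CH2:10][C:8](CC#N)=[CH:4][C@@H:6]1[C:2](C)=[O:7]`.

As drawn, from left to right, this step is a 1,3-dipolar cycloaddition of an azomethine ylide to an alkyne.

Partner A is `[CH2-:10]/[N+:5](C)=[CH:6]/[C:2](C)=[O:7]`, which bears C2, N5, C6, O7 and C10, and partner B is `[CH:4]#[C:8]CC#N`, which bears C4 and C8. Now read the labels with me. In partner A, N5 bears a methyl group and the methylene end C10, and it is double bonded to C6. C6 carries the acetyl group, with its carbonyl carbon C2 and oxygen O7. As drawn, N5 has a positive formal charge and C10 a negative one. In partner B, C4 and C8 share a triple bond. C4 is the terminal carbon and C8 bears the cyanomethyl group. Two bonds form: C6-C4 and C10-C8. The product holds a five-membered ring.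

What can you make of that with no computer at hand? The forecaster reasoned that the acetyl group stabilised the ylide. It reasoned that the alkyne lacked a strong activating group directly on its triple bond. From these two points it concluded that the barrier should be moderate rather than very low. The forecaster judged that the exothermic ring formation should place the transition state early on the path, and it expected both forming bonds to be still long. And the two forming bonds, how should they differ? The forecaster reasoned that the acetyl group pulled electron density toward O7 and left C6 the less nucleophilic end. It reasoned that C10 carried most of the carbanion character. So C10-C8 should be the shorter of the two forming bonds at the transition state. It guessed one figure for the barrier and one for each of these two distances.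

Now open the calculation. A word on the energies: unless something else is named, an energy here is an enthalpy at ωB97M-V/def2-TZVP on geometries from B3LYP-D3(BJ)/def2-SVP in the gas phase and a barrier is counted from the separated molecules. How does the whole step come out? The calculation gives a -75.2 kcal/mol reaction energy between the separate, relaxed molecules of the two sides, in enthalpy at ωB97M-V/def2-TZVP//B3LYP-D3(BJ)/def2-SVP in the gas phase. Does the path stop anywhere on the way? The path runs in one stage. And how high is the pass?

The barrier in enthalpy above the separated molecules in the gas phase, always with the saddle point and the minima on both sides as optimised at B3LYP-D3(BJ)/def2-SVP, comes to 2.4 kcal/mol at M06-2X/6-311+G(d,p), 2.3 kcal/mol at ωB97X-D/def2-SVP and 3.3 kcal/mol at ωB97M-V/def2-TZVP. The blind forecast of 14.0 kcal/mol for the barrier in enthalpy above the separated molecules at ωB97M-V/def2-TZVP//B3LYP-D3(BJ)/def2-SVP in the gas phase lies 10.7 kcal/mol over the calculated value.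

What does it cost to bend each partner into its shape at the pass? The electronic distortion energy of partner B at B3LYP-D3(BJ)/def2-SVP in the gas phase, 9.5 kcal/mol, is larger than that of partner A, 7.2 kcal/mol. The other term of that analysis is an electronic interaction energy of -16.9 kcal/mol between the two distorted partners at the transition state at B3LYP-D3(BJ)/def2-SVP in the gas phase. Which pair of frontier orbitals lies closer? The gap from the HOMO of partner B to the LUMO of partner A at B3LYP-D3(BJ)/def2-SVP, 6.6 eV, is larger than the gap from the HOMO of partner A to the LUMO of partner B at B3LYP-D3(BJ)/def2-SVP, 5.3 eV.

Let us look at the saddle point itself. It has a single imaginary frequency of 349i cm-1, and its acetyl carbonyl group lies s-cis to the reacting N5-C6 double bond. You want a yardstick for the distances, and the ring supplies one: the calculation has a C6-C4 distance of 1.51 Å at the product end of the path and a C10-C8 distance of 1.51 Å. Back at the saddle point, the optimised structure has a C6-C4 distance of 2.45 Å at the transition state. The forecast of 2.45 Å for C6-C4 is exactly the calculated value and counts as a hit. For the other new bond, the same structure has a C10-C8 distance of 2.34 Å. The forecast of 2.30 Å for C10-C8 is 0.04 Å shorter than the calculated value and counts as a hit.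

Distances are one measure, and bond orders are another. Bond orders are Wiberg bond orders in the IAO basis and charges are IAO charges, at B3LYP-D3(BJ)/def2-SVP. Among the bonds already present, the saddle point has a bond order of 2.59 for C4-C8 at the transition state, a bond order of 1.15 for C6-C2 and a bond order of 1.39 for C10-N5. And the new bonds, how far have they come? The same structure has a bond order of 0.22 for C6-C4 and a bond order of 0.26 for C10-C8. The two forming bonds have made 24% of their change in bond order on average. The blind forecast that the transition state would be early holds: the saddle point is early.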